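`CO/[CH:4]=[CH:8]\[CH:7]=[CH2:3].O=C/[CH:6]=[CH:5]/Cl`

What happens to the barrier of the cycloaddition of a substituted butadiene with the aldehyde `O=C/[CH:6]=[CH:5]/Cl` when the group on C4 is varied, and which other quantity changes along with it?

The aldehyde is the same in all four members. Its C5 bears the chlorine, its C6 bears the aldehyde group, and these two carbons are joined by the double bond that reacts. The diene has a bare methylene end at C3, two inner carbons, C7 and C8, that carry only hydrogen, and at its other end C4, which bears the group that varies. The methoxy member has the diene `C=C/C=C\OC`, the acetoxy member `C=C/C=C\OC(C)=O`, the chloro member `C=C/C=C\Cl` and the cyano member `C=C/C=C\C#N`. The varied group therefore sits directly on a reacting atom.

All four members run the same step, written here for the methoxy member: `CO/[CH:4]=[CH:8]\[CH:7]=[CH2:3].O=C/[CH:6]=[CH:5]/Cl>>CO[C@@H:4]1[CH:8]=[CH:7][CH2:3][C@@H:5](Cl)[C@@H:6]1C=O`. Two new bonds form, C3-C5 and C4-C6, and they close a ring of six atoms. In the same step C3-C7 drops to a single bond, C8-C4 drops to a single bond, C5-C6 drops to a single bond and C7-C8 rises to a double bond. The carbon that bears the varied group thus ends up bonded to the carbon that bears the aldehyde group, and the bare end C3 ends up bonded to the carbon that bears the chlorine.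

By the atom bound to C4, the members fall into three groups. In the methoxy and the acetoxy member that atom is an oxygen, which carries a methyl group in the one and, in the other, a carbon bearing a doubly bound oxygen and a methyl group. In the chloro member it is the chlorine itself. In the cyano member it is a carbon, triply bonded to nitrogen.

How high are the four barriers, and in which sequence do they stand? The forecaster reasoned that the conjugated aldehyde group would leave the dienophile poor in electrons. The forecaster argued that the barrier would then depend on how well the diene could push electron density toward the forming bonds. The methoxy group should be the strongest donor of the four, feeding a lone pair directly into the diene, and its barrier should be the lowest. The forecaster thought that the carbonyl of the acetoxy group would drain part of the oxygen lone pair, and it expected this member to come second. The chloro group should donate only weakly and pull inductively, and its barrier should stand higher again. The cyano group was expected to withdraw electrons from the diene and to give the highest barrier of the four.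

For the computed barriers, energies are given in electronic energy at ωB97M-V/def2-TZVP//B3LYP-D3(BJ)/def2-SVP in the gas phase, unless something else is named, and a barrier is counted from the separated molecules. Each member's transition state is the exo one; the endo paths are not compared here. As to the sequence, the blind forecast that the barriers would rise in the order the methoxy member, the acetoxy member, the chloro member and the cyano member does not hold: in rising order of the barrier in electronic energy above the separated molecules at ωB97M-V/def2-TZVP//B3LYP-D3(BJ)/def2-SVP in the gas phase: the acetoxy member, 19.6 kcal/mol, and the methoxy member, 19.6 kcal/mol, about the same; the cyano member, 25.8 kcal/mol; the chloro member, 27.3 kcal/mol. The series spans a range of 7.7 kcal/mol between the lowest and the highest value of the barrier in electronic energy above the separated molecules at ωB97M-V/def2-TZVP//B3LYP-D3(BJ)/def2-SVP in the gas phase in the series.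

Now the reaction energies. In rising order of the reaction energy in electronic energy between the separate, relaxed molecules of the two sides at ωB97M-V/def2-TZVP//B3LYP-D3(BJ)/def2-SVP in the gas phase: the chloro member, -46.1 kcal/mol, and the acetoxy member, -45.8 kcal/mol, about the same; the methoxy member, -43.5 kcal/mol, and the cyano member, -42.7 kcal/mol, about the same. Does the reaction energy go along with the barrier here?

Among the four members, in two of the three pairs that differ in both, the lower barrier in electronic energy above the separated molecules at ωB97M-V/def2-TZVP//B3LYP-D3(BJ)/def2-SVP in the gas phase goes with the higher reaction energy between the separate, relaxed molecules of the two sides, in the other one with the lower: the two do not go one way together; in two further pairs the barrier differs though the reaction energy does not.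

Next comes the geometry at the transition state, and the bond to look at is C3-C5, which joins the bare end to the carbon with the chlorine. In rising order of the length of C3-C5 at the transition state: the methoxy member, 1.94 Å, and the acetoxy member, 1.96 Å, about the same; the chloro member, 2.01 Å, and the cyano member, 2.03 Å, about the same. Does the C3-C5 distance at the transition state go along with the barrier?

Among the four members, in every pair that differs in both, the lower barrier in electronic energy above the separated molecules at ωB97M-V/def2-TZVP//B3LYP-D3(BJ)/def2-SVP in the gas phase goes with the shorter C3-C5 distance at the transition state; in one further pair the barrier differs though that distance does not.

For the progress of the bonds, the bond orders are of Wiberg's kind, in the IAO basis, at B3LYP-D3(BJ)/def2-SVP. On that scale, the transition state is early in all four members. The forming bonds can be taken one at a time, beginning with C4-C6, the bond at the carbon with the varied group. In rising order of the share of its change in bond order that C4-C6 has made at the transition state: the methoxy member, 13%, and the acetoxy member, 17%, about the same; the chloro member, 24%, and the cyano member, 25%, about the same. Does the share made by C4-C6 go along with the barrier?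

Among the four members, in every pair that differs in both, the lower barrier in electronic energy above the separated molecules at ωB97M-V/def2-TZVP//B3LYP-D3(BJ)/def2-SVP in the gas phase goes with the smaller share of its change in bond order that C4-C6 has made at the transition state; in one further pair the barrier differs though that share does not.

The other forming bond is C3-C5, and the two members with oxygen on C4 are the place to start. C3-C5 has made 52% of its change in bond order at the transition state of the methoxy member, and C3-C5 has made 52% of its change in bond order at the transition state of the acetoxy member. Turning to the chloro and the cyano member, C3-C5 has made 49% of its change in bond order at the transition state of the chloro member, and C3-C5 has made 48% of its change in bond order at the transition state of the cyano member.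

Where do the two forming bonds stand as a pair? The two forming bonds have made 33% of their change in bond order on average at the transition state of the methoxy member, and the two forming bonds have made 34% of their change in bond order on average at the transition state of the acetoxy member. For the remaining two, the two forming bonds have made 36% of their change in bond order on average at the transition state of the chloro member, and the two forming bonds have made 36% of their change in bond order on average at the transition state of the cyano member.

How do the two bonds stand against each other in each member? C3-C5 is further along than C4-C6 at the transition state of the methoxy member, and at the transition state of the acetoxy member, C4-C6 is less advanced than C3-C5. C3-C5 is further along than C4-C6 at the transition state of the chloro member, and at the transition state of the cyano member, C4-C6 is less advanced than C3-C5.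

How evenly do the two bonds change across the series? In rising order of the synchronicity at the transition state: the methoxy member, 0.40; the acetoxy member, 0.49; the chloro member, 0.65, and the cyano member, 0.69, about the same.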